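The forecaster thought at once of a ring expansion. I keep that in mind and read the structures myself before going on.

The reactant is `[H]/N=C1\NC1C(O)=C=C`, with labels `[H]/N=[C:1]1\N[CH:4]1[C:3](O)=[C:8]=C`. I see a three-membered ring made of C1, a nitrogen and C4. C1 carries an exocyclic imine nitrogen. C4 carries a side chain whose carbon C3 bears the hydroxy group and is doubly bonded to C8, and C8 is doubly bonded to a terminal methylene carbon. The product is `[H]/N=[C:1]1\N[CH:4]=[C:3](O)[C:8]1=C`. Its ring has five atoms. I list the changes. C1-C4 breaks. C1-C8 forms. C3-C8 drops to a single bond. C3-C4 rises to a double bond. The four reacting atoms C1, C4, C3 and C8 form a ring of four at the saddle point.

Now the forecast. The forecaster reasoned that the two nitrogens on C1 would steady positive character there as the old bond stretches. It reasoned that the character building on C4 would spread into the neighbouring unsaturated chain and so deliver density to C8. The forecaster expected the opening of the small ring and the new conjugation to put the product well below the reactant. It expected a barrier under that of a plain hydrocarbon analogue, but it thought the old bond should be largely broken before C8 could be reached. For the geometry it pictured a considerably stretched old bond, and it expected a new contact that would still be long. The forecaster judged that the energy release should keep the transition state from being late. With one bond thought to be far along and the other only partly made, its guess was central.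

I turn to the geometry at the saddle point. The calculation gives C1-C4 at 1.67 Å and C1-C8 at 2.02 Å at the transition state. I need a convention for the next quantities: by bond order is meant the Wiberg bond order in the IAO basis, by charge the IAO charge, at B3LYP-D3(BJ)/def2-SVP on the data set's geometries. For the two bonds that form and break, the calculation gives C1-C4 with a bond order of 0.63 at the transition state and C1-C8 with a bond order of 0.40. The two bonds of the chain come next, with C3-C8 with a bond order of 1.46 and C3-C4 with a bond order of 1.21. On how far each has come: C1-C4 has made 32% of its change in bond order, and C1-C8 has made 40% of its change in bond order. By this measure, the forecaster's guess that the old bond would be further along than the new one does not hold. As an average: the two forming and breaking bonds have made 36% of their change in bond order on average. The forecast spoke of charge, and I look at three atoms. The calculation gives a charge of 0.26 e on C1, a charge of -0.10 e on C4 and a charge of -0.04 e on C8.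

Now the energies. The convention comes before any of them: barriers are counted from the reactant as the data set optimised it on its own; unless something else is named they are given in electronic energy, in the gas phase, at B3LYP-D3/TZVP. The energies are the RGD1 data set's own, at B3LYP-D3/TZVP; the set assigned the saddle point to this reaction with a trained classifier and reports no path followed from it at a DFT level; bond orders and charges are ours, at B3LYP-D3(BJ)/def2-SVP on the data set's geometries. The data set lists this step in the opposite direction: the side told here as the reactant is the one that it lists as the product, and the barrier told here is counted from the data set's own energies of the saddle point and of that side. How high is the climb? The calculation gives a barrier in electronic energy at B3LYP-D3/TZVP in the gas phase (above the reactant as the data set optimised it on its own) that comes to 46.2 kcal/mol. Where does the product stand? The calculation gives a reaction energy in electronic energy at B3LYP-D3/TZVP in the gas phase (between the molecules of the two sides, each as the data set optimised it on its own) that comes to -54.8 kcal/mol. For the way back it gives a 101.1 kcal/mol reverse barrier in electronic energy at B3LYP-D3/TZVP in the gas phase (above the product as the data set optimised it on its own).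

I go through the verdicts one at a time. On the barrier: the blind forecast of 28.0 kcal/mol for the barrier in electronic energy at B3LYP-D3/TZVP in the gas phase (above the reactant as the data set optimised it on its own) lies 18.2 kcal/mol under the calculated value. On the breaking bond: the blind forecast of 2.10 Å for C1-C4 at the transition state is 0.43 Å longer than the calculated value. On the forming bond: the forecast of 2.30 Å for C1-C8 is 0.28 Å longer than the calculated value. On the position of the transition state: the blind forecast that the transition state would be central does not hold: this is an early transition state.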